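`c1ccc([C:5]2=[N:9][C@@H:7](c3ccco3)[CH2:2]2)cc1>>c1ccc([C:5](/[N:9]=[CH:7]/c2ccco2)=[CH2:2])cc1`

`FC(F)(F)O[C@H:7]1[CH2:2][C:5](c2ccccc2)=[N:9]1>>FC(F)(F)O/[CH:7]=[N:9]/[C:5](c1ccccc1)=[CH2:2]`

The pair shown is made of two reactions of a single class: each time, from left to right as drawn, a four-electron ring opening of a 1-azetine.

Both reactions start from a four-membered ring of C2, C5, N9 and C7, and in both a phenyl group stands on C5. On the left-hand side the ring holds a double bond between C5 and N9, C2 is a methylene carbon, and C7 carries one hydrogen and the varied group. On the right-hand side the ring is gone, and an open chain links C2, C5, N9 and C7 in that order, with C2 as a methylene end. The C2-C7 bond breaks. C2-C5 rises to a double bond, N9-C7 rises to a double bond, and C5-N9 drops to a single bond. No bond joins a new pair of atoms. The one group that is changed stands on C7. The 2-furyl member has a 2-furyl ring there, attached through the ring carbon next to the ring oxygen; the trifluoromethoxy member has a trifluoromethoxy group, attached through its oxygen atom. On each side the group is therefore directly on an atom whose bonds change. On the left-hand side its carbon C7 is a stereocentre in the ring, bonded to C2 and N9, at one end of the bond that breaks. On the right-hand side C7 is the far end of the chain, doubly bonded to N9.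

For both members the reaction energy is taken between the reactant and the product, each at its lowest located minimum, right-hand side less left-hand side; two reaction energies within 1.0 kcal/mol of each other are too close to call; otherwise the more negative one is named as the lower; what is compared throughout is the electronic reaction energy in the gas phase; the structures of reactants and products were optimised once, at B3LYP-D3(BJ)/def2-SVP, and both levels use them.

Taken at B3LYP/def2-SVP, the reaction energy is -8.3 kcal/mol in the 2-furyl member's case and -5.7 kcal/mol in the trifluoromethoxy member's: the 2-furyl member is lower in reaction energy by 2.6 kcal/mol.

At B3LYP-D3(BJ)/def2-SVP the 2-furyl member shows a reaction energy of -8.6 kcal/mol, the trifluoromethoxy member one of -6.8 kcal/mol; the difference comes to 1.8 kcal/mol, and the lower value belongs to the 2-furyl member.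

Subtracting the 2-furyl member's reaction energy from the trifluoromethoxy member's gives the energy of a formal exchange: the trifluoromethoxy member's reaction forwards, the 2-furyl member's backwards.

From B3LYP/def2-SVP to B3LYP-D3(BJ)/def2-SVP, -0.3 kcal/mol is the shift of the 2-furyl member's reaction energy and -1.1 kcal/mol that of the trifluoromethoxy member's; with its sign, the difference is +2.6 kcal/mol before and +1.8 kcal/mol after the change, 0.8 kcal/mol apart.

From 336 reactions of this class 399 pairs were formed and counted: a reaction energy shifts by 1.0 kcal/mol in the median, a difference by 0.3 kcal/mol (sizes only); eight in ten differences change by 0.7 kcal/mol at most; ranking is possible at B3LYP/def2-SVP for 312 pairs: at B3LYP-D3(BJ)/def2-SVP the ranking comes out the same in 297, opposite in 1, too close to call in 14; this pair is one of the pairs counted for the class.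

In the case of one more pair from this class, the difference at B3LYP/def2-SVP serves as the estimate at B3LYP-D3(BJ)/def2-SVP, to within 0.7 kcal/mol eight times out of ten; of the 312 ranked pairs the ranking survives in 297; one reaction energy alone shifts by 1.0 kcal/mol in the median, at least double the 0.3 kcal/mol of a difference; the counts compare one setting with the other and give no verdict on either level.

Held against that rule, this pair's difference changes by 0.8 kcal/mol, outside the rule's 0.7 kcal/mol; at B3LYP/def2-SVP as at B3LYP-D3(BJ)/def2-SVP, the lower reaction energy belongs to the 2-furyl member.

How often such an estimate holds was counted on some computed cases of the class; for further cases it may hold less often.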